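We write the step on the board, `CCC(=O)[c:8]1[n:5][n:10][cH:2][n:11][n:9]1.C[C:3](C)=[CH:6][N+](=O)[O-]>>CCC(=O)[C@@:8]12[N:5]=[N:10][C@@H:2]([N:11]=[N:9]1)[C:3](C)(C)[C@@H:6]2[N+](=O)[O-]`, and start with what sits on the reacting atoms. The six-membered ring of `CCC(=O)[c:8]1[n:5][n:10][cH:2][n:11][n:9]1` holds four nitrogens and two carbons. C8 carries the ketone carbonyl with its ethyl group, and it stands between N5 and N9. C2 carries one hydrogen, and it stands between N10 and N11. In `C[C:3](C)=[CH:6][N+](=O)[O-]` there is a double bond between C3 and C6. C3 carries two methyl groups, while C6 carries one hydrogen and the nitro group. The nitro nitrogen has its formal positive charge and one nitro oxygen its formal negative charge on both sides of the arrow.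

Two bonds form. C8-C6 joins the carbon with the carbonyl group to the carbon with the nitro group, and C2-C3 joins the carbon with the hydrogen to the carbon with the two methyl groups. C6-C3 drops to a single bond. On the right of the arrow, the drawing links C8 and C2 by three bridges: N5 and N10, N9 and N11, C6 and C3. N5-N10 and N9-N11 are drawn there as double bonds. C8 and C2 each end up with four singly bonded neighbours in the drawing.

The step drawn here, read from left to right, is a Diels-Alder reaction of an azine with an alkene or allene.

Energies are given in electronic energy at B3LYP-D3(BJ)/def2-SVP in the gas phase and a barrier is counted from the complex of the two partners, unless something else is named. The charges are IAO charges and the bond orders are of Wiberg's kind, in the IAO basis.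

Where does the transition state lie? The transition state lies at 56% of the stretch of the path in which the bonds change. We keep our eyes on C8, C6, C2 and C3 there: at 56% of the stretch of the path in which the bonds change, the electronic energy at B3LYP-D3(BJ)/def2-SVP in the gas phase is 23.4 kcal/mol above the complex of the two partners, with C8-C6 at 2.09 Å (bond order 0.41), C2-C3 at 2.11 Å (0.39). For the climb to that saddle point, the calculation finds a barrier of 23.4 kcal/mol above the complex of the two partners, in electronic energy at B3LYP-D3(BJ)/def2-SVP in the gas phase. Beside it stands a barrier of 24.4 kcal/mol above the complex of the two partners, in electronic energy at ωB97M-V/def2-TZVP//B3LYP-D3(BJ)/def2-SVP in the gas phase.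

How far have the two new bonds come at this saddle point? Early or late is judged here by the bond orders: on average the two forming bonds have come 43% of their way at the transition state (early under 40%, late over 60%), which makes it central; the place on the way, in per cent of the stretch, is a second measure.

Do C8-C6 and C2-C3 change together, or one after the other? Along the path C8-C6 and C2-C3 change together. Which of the two has come further at the transition state? C8-C6 and C2-C3 are about equally far along at the transition state. And where does each reach the middle of its change? C8-C6 reaches half of its change at 60% of the stretch of the path in which the bonds change, and C2-C3 reaches half of its change at 61% of that stretch. Along the path the bonds change in one stage.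

We turn to C6 and C3 once again, with their partners C8 and C2: at 95% of the stretch of the path in which the bonds change, the electronic energy at B3LYP-D3(BJ)/def2-SVP in the gas phase is 2.2 kcal/mol above the complex of the two partners, with C8-C6 at 1.67 Å (bond order 0.85), C2-C3 at 1.69 Å (0.84). The path goes on beyond the point at 95% of that stretch: the energy there is still 10.7 kcal/mol above the minimum at the product end of the path. The step as a whole comes with a reaction energy that comes to -8.5 kcal/mol between the minima at the two ends of the path, in electronic energy at B3LYP-D3(BJ)/def2-SVP in the gas phase. This step's reaction energy is better taken from ωB97M-V/def2-TZVP, which on the same geometries gives -16.3 kcal/mol.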